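`C[NH:6][C:8](=O)N[N:1]=[CH2:5]`

C8 is a carbonyl carbon with three neighbours: its oxygen, N6, and an unlabelled nitrogen that bears one hydrogen and ties C8 to N1. N6 carries a methyl group and one hydrogen. N1 bears no hydrogen; its neighbours are that unlabelled nitrogen and C5, to which it is double-bonded. C5 is a methylene end with its two hydrogens. The reactant is an open chain with no ring, running from the methyl group through N6, C8 and the unlabelled nitrogen to N1 and C5, and this one step turns it into an isomer: `C[NH:6][C:8](=O)N[N:1]=[CH2:5]>>C[NH:6][CH2:5][N:1]1N[C:8]1=O`. By its class are meant the steps of two public data sets, computed anew, that share its pattern of bonds formed, broken and changed in order between the same elements.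

Two bonds form, one breaks, and one changes its order. N6-C8 breaks, and the carbonyl carbon loses its methylamino group, with the hydrogen staying on N6. N6-C5 forms. C5-N1 drops to a single bond. C8-N1 forms. No hydrogen changes its atom in this step. At the saddle point the reacting atoms form a ring of four atoms, running N6, C8, N1, C5. The product has a three-membered ring of carbon and two nitrogens, closed by the new bond from the carbonyl carbon, with the oxygen still on that carbon. Outside the ring is a new methylene link: C5 bears N1 and N6 along with its two hydrogens, and N6 keeps its methyl group and its hydrogen.

On geometries from B3LYP-D3(BJ)/def2-SVP throughout: electronic energies in the gas phase, with barriers from the minimum at the reactant end of the path. From B3LYP/def2-SVP to B3LYP-D3(BJ)/def2-SVP this step's barrier goes from 61.6 kcal/mol to 61.7 kcal/mol: by +0.1 kcal/mol. Among the 101 steps of its class computed alike the median move is -0.6 kcal/mol; between -1.7 kcal/mol and +0.2 kcal/mol lie eight of ten: this step lies inside that span. A next step of this class computed alike: its barrier at B3LYP/def2-SVP plus the class's median, give or take 1.1 kcal/mol, is what to expect at B3LYP-D3(BJ)/def2-SVP: it held in eight of ten or more of these steps. For this step too the sum came within the allowance: 61.0 kcal/mol, 0.7 kcal/mol from its barrier at B3LYP-D3(BJ)/def2-SVP; with nothing added the two barriers lie 0.1 kcal/mol apart; this step is one of the 101 steps counted. B3LYP-D3(BJ)/def2-SVP puts this step's barrier too high: on the same geometries ωB97M-V/def2-TZVP gives 54.4 kcal/mol.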